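Look at the bonds that have to change in `C1CCN([C:2](=[CH2:1])/[CH:8]=[CH:6]\[CH3:7])C1>>C1CCN(/[C:2]([CH3:1])=[CH:8]/[CH:6]=[CH2:7])C1`: H7-C1 forms and H7-C7 breaks. That is one bond made and one broken, both at the same hydrogen. What happens to the carbons between them? Follow the chain as drawn on the left. C1 is a methylene end, double-bonded to C2. C2 carries the nitrogen of the ring and is single-bonded to C8. C8 is double-bonded to C6, and C6 is single-bonded to C7, a methyl carbon. So the two double bonds are separated by one single bond, and the hydrogen has to travel from one end of this chain to the other.

Can H7 get from C7 to C1 at all? Read the stereo marks in the drawing. Across the C6-C8 double bond, C2 and C7 are cis. The methyl carbon is attached on the side of the chain where C2 stands, and C1 hangs from C2.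

Now count what the move does to the chain. With H7 gone, C7 is a methylene end, and C7-C6 rises to a double bond. With the former H7 on C1, that carbon is a methyl carbon, and C2-C1 drops to a single bond. Between them, C8-C2 rises to a double bond and C6-C8 drops to a single bond. What do you have on the right? Again two double bonds separated by one single bond, now running along C2, C8, C6 and C7. The nitrogen stays on C2. The new double bond at C2 is drawn with C1 on the same side as C6 and the nitrogen on the opposite side. The ring itself, five-membered with one nitrogen, has no bond that changes.

How high is the pass between these two structures? No structure was relaxed in a solvent: each number there rests on single points at the gas-phase geometries and is set against the gas phase; energies are electronic, at B3LYP-D3(BJ)/def2-SVP, the barrier counted from the minimum at the reactant end of the path; 0.5 kcal/mol or less counts as about the same. For H7 passing from C7 to C1, the calculation finds a barrier of 31.0 kcal/mol in the gas phase. In acetonitrile the conductor-like model lowers the barrier by 0.2 kcal/mol and SMD lowers it by 0.3 kcal/mol: both count as about the same as in the gas phase. In toluene the conductor-like model lowers the barrier by 0.1 kcal/mol and SMD lowers it by 0.2 kcal/mol: both count as about the same as in the gas phase. Acetonitrile and toluene leave the barrier about where the other does, 0.1 kcal/mol apart, both in the conductor-like model. By charge is meant the IAO charge. The named atoms are the chain carbons C1, C2, C8, C6 and C7 and the hydrogen H7: H7-C1 forms, H7-C7 breaks, C7-C6 and C8-C2 rise to double bonds, and C6-C8 and C2-C1 drop to single bonds. The named atoms bear about as much charge, whatever its sign, at the transition state as at the reactant end of the path. In every 100 steps computed alike whose named atoms bear about as much charge, signs aside, at the transition state, acetonitrile in the conductor-like model lowers the barrier in 54, raises it in 13 and leaves it about the same in 33: this step belongs to the 33 with about the same barrier; in SMD acetonitrile leaves this step's barrier about the same.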